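`C[C:3](=[O:10])[C:8](c1ccco1)=[C:9]=[O:7].C[CH:6]=[O:5]>>C[C:3]1=[C:8](c2ccco2)[C:9](=[O:7])[O:5][C@H:6](C)[O:10]1`

`C[C:3](=[O:10])[C:8](C1OCCO1)=[C:9]=[O:7].C[CH:6]=[O:5]>>C[C:3]1=[C:8](C2OCCO2)[C:9](=[O:7])[O:5][C@@H:6](C)[O:10]1`

The pair shown is made of two reactions of a single class: from left to right as drawn, a [4+2] cycloaddition of an alpha-oxoketene with a carbonyl compound to a 1,3-dioxin-4-one each time.

Both reactions take up the same second reactant, acetaldehyde, with its carbonyl carbon C6 and oxygen O5. Beside it on the left-hand side of each stands an alpha-oxoketene: C3 carries a methyl group and the ketone oxygen O10 and is bonded to C8, and C8 is bonded to the ketene carbon C9, which bears O7. On the right-hand side of each stands one molecule, a six-membered ring of O10, C3, C8, C9, O5 and C6, with O7 as a carbonyl oxygen outside the ring on C9. Two bonds form, O10-C6 and C9-O5, and these close the ring. Of the bonds drawn on the left, O10-C3, C8-C9 and C6-O5 each drop to a single bond, and C3-C8 rises to a double bond. The one group that is changed sits on C8. In the 2-furyl member it is a five-membered ring with one oxygen, and in the 1,3-dioxolan-2-yl member a five-membered ring with two oxygens, joined through the carbon between them. On each side, then, the group stands on an atom whose bonds change, next to C9, an end of the new bond C9-O5.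

The four numbers rest on the structures optimised at B3LYP-D3(BJ)/def2-SVP; which member has the lower, that is the more negative, reaction energy is said only for differences above 1.0 kcal/mol; only the level changes; the reaction energies stay electronic and in the gas phase; for both members the reaction energy is taken between the separate, relaxed molecules of the two sides, right-hand side less left-hand side.

The reaction energies at B3LYP-D3(BJ)/def2-SVP are -36.6 kcal/mol (the 2-furyl member) and -34.6 kcal/mol (the 1,3-dioxolan-2-yl member); the two differ by 2.0 kcal/mol, with the 2-furyl member the lower.

At B3LYP-D3(BJ)/def2-TZVP the reaction energy of the 2-furyl member is -28.4 kcal/mol and that of the 1,3-dioxolan-2-yl member -27.2 kcal/mol: a difference of 1.2 kcal/mol, and the 2-furyl member lies lower.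

On paper, the 1,3-dioxolan-2-yl member's reaction forwards and the 2-furyl member's backwards add up to an exchange, whose energy is the 1,3-dioxolan-2-yl member's reaction energy less the 2-furyl member's.

From B3LYP-D3(BJ)/def2-SVP to B3LYP-D3(BJ)/def2-TZVP, +8.2 kcal/mol is the shift of the 2-furyl member's reaction energy and +7.4 kcal/mol that of the 1,3-dioxolan-2-yl member's; the difference was +2.0 kcal/mol and becomes +1.2 kcal/mol: a change of 0.8 kcal/mol.

From 468 reactions of this class 824 pairs were formed and counted: a pair's difference changes by a median of 0.5 kcal/mol, against 7.5 kcal/mol for a reaction energy alone, both as sizes; in eight pairs out of ten the change is 1.0 kcal/mol or less; for the 551 pairs that can be ranked at B3LYP-D3(BJ)/def2-SVP, the ranking at B3LYP-D3(BJ)/def2-TZVP is the same in 502, reversed in none and too close to call in 49; this pair was itself counted.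

For one more pair from the class, the difference at B3LYP-D3(BJ)/def2-TZVP can be put equal to the one at B3LYP-D3(BJ)/def2-SVP, a rule that is off by 1.0 kcal/mol or less eight times out of ten; the lower member stays the lower in 502 of 551 pairs that can be ranked; the 0.5 kcal/mol of a difference compares with 7.5 kcal/mol for a reaction energy on its own: at least double; the accuracy of either level is not what these counts test.

This pair: a change of 0.8 kcal/mol in the difference, within the 1.0 kcal/mol that covers eight pairs in ten; the 2-furyl member stays the lower member, at B3LYP-D3(BJ)/def2-SVP and at B3LYP-D3(BJ)/def2-TZVP.

How often such an estimate holds was counted on some computed cases of the class; for further cases it may hold less often.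

The reaction energies are better taken from ωB97M-V/def2-TZVP, which on the same geometries gives -34.8 kcal/mol for the 2-furyl member and -33.3 kcal/mol for the 1,3-dioxolan-2-yl member.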